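`C[C:9](c1ccc(F)cc1)=[CH2:6].C[C:4](=[O:2])[O:10][OH:7]`

Look at the alkene first. C9 carries a methyl group and a para-fluorophenyl ring, while C6 is a bare methylene end. On the peracid, O7 is the outer peroxide oxygen and holds H7. O10 links O7 to the acetyl carbon C4, and C4 also carries the carbonyl oxygen O2.

The step as drawn is `C[C:9](c1ccc(F)cc1)=[CH2:6].C[C:4](=[O:2])[O:10][OH:7]>>C[C@@:9]1(c2ccc(F)cc2)[CH2:6][O:7]1.C[C:4]([OH:2])=[O:10]`.

The step drawn here, read from left to right, is an epoxidation of an alkene by a peracid (the Prilezhaev reaction).

Reading the drawing, C6-O7 and C9-O7 form, O7-O10 and O7-H7 break, and H7-O2 forms. On the acid side, O10-C4 rises to a double bond and C4-O2 drops to a single bond. C6-C9 drops to a single bond. The drawn product has a three-membered ring with one oxygen in it.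

The forecaster reasoned that the oxygen delivered would be electrophilic and that the methyl and aryl groups would make this alkene electron-rich. It reasoned that the barrier should lie below that of ethylene. It reasoned that the aryl ring should stabilise the partial positive charge developing at C9. The forecaster guessed a barrier from these points. The forecaster reasoned that the step would trade a weak oxygen-oxygen bond and a carbon-carbon pi bond for two strong carbon-oxygen bonds. It expected the new ring to give back part of that gain, and it expected the acid formed from the peracid to add to it. The forecaster guessed a reaction energy from this balance.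

How high is the climb? Throughout, energies are given in electronic energy at ωB97M-V/def2-TZVP//B3LYP-D3(BJ)/def2-SVP in the gas phase and a barrier is counted from the separated molecules, unless something else is named. The calculation finds a barrier that comes to 22.4 kcal/mol above the separated molecules, in electronic energy at ωB97M-V/def2-TZVP//B3LYP-D3(BJ)/def2-SVP in the gas phase. The blind forecast of 15.0 kcal/mol for the barrier in electronic energy above the separated molecules at ωB97M-V/def2-TZVP//B3LYP-D3(BJ)/def2-SVP in the gas phase came out 7.4 kcal/mol too low.

What do the other kinds of energy make of the same saddle point? Zero-point energy is the vibrational energy that a molecule keeps even at the lowest possible temperature. With that term the saddle point stands at a barrier that comes to 22.2 kcal/mol above the separated molecules, in electronic energy with zero-point energy at ωB97M-V/def2-TZVP//B3LYP-D3(BJ)/def2-SVP in the gas phase. Enthalpy brings a barrier that comes to 22.4 kcal/mol above the separated molecules, in enthalpy at ωB97M-V/def2-TZVP//B3LYP-D3(BJ)/def2-SVP in the gas phase. Free energy gives a barrier that comes to 32.7 kcal/mol above the separated molecules, in free energy (harmonic, 1 atm) at ωB97M-V/def2-TZVP//B3LYP-D3(BJ)/def2-SVP in the gas phase. The low modes after Grimme bring a barrier that comes to 34.5 kcal/mol above the separated molecules, in free energy (low modes after Grimme, 1 atm) at ωB97M-V/def2-TZVP//B3LYP-D3(BJ)/def2-SVP in the gas phase. The standard state comes next, with a barrier that comes to 30.8 kcal/mol above the separated molecules, in free energy (harmonic, 1 M) at ωB97M-V/def2-TZVP//B3LYP-D3(BJ)/def2-SVP in the gas phase. Its counterpart for the low modes is a barrier that comes to 32.6 kcal/mol above the separated molecules, in free energy (low modes after Grimme, 1 M) at ωB97M-V/def2-TZVP//B3LYP-D3(BJ)/def2-SVP in the gas phase.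

Where does the count begin? The reactant end of the path is a starting point of its own, and from there the saddle point stands at a barrier that comes to 27.7 kcal/mol above the complex of the two partners, in electronic energy at ωB97M-V/def2-TZVP//B3LYP-D3(BJ)/def2-SVP in the gas phase. The same start yields a barrier that comes to 28.1 kcal/mol above the complex of the two partners, in free energy (harmonic, 1 M) at ωB97M-V/def2-TZVP//B3LYP-D3(BJ)/def2-SVP in the gas phase.

Now to where the step leads. The path closes with a reaction energy of -54.3 kcal/mol between the minima at the two ends of the path, in electronic energy at ωB97M-V/def2-TZVP//B3LYP-D3(BJ)/def2-SVP in the gas phase. The calculation also has a reaction energy of -54.1 kcal/mol between the minima at the two ends of the path, in electronic energy at B3LYP-D3(BJ)/def2-SVP in the gas phase. The two sides show a reaction energy of -50.6 kcal/mol between the separate, relaxed molecules of the two sides, in electronic energy at ωB97M-V/def2-TZVP//B3LYP-D3(BJ)/def2-SVP in the gas phase. The blind forecast of -55.0 kcal/mol for the reaction energy in electronic energy between the separate, relaxed molecules of the two sides at ωB97M-V/def2-TZVP//B3LYP-D3(BJ)/def2-SVP in the gas phase came out 4.4 kcal/mol too low.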